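Reading the drawing: in `C1CC1[N+:4](=[CH2:5])[O-:1]` N4 carries a cyclopropyl group and C5 two hydrogens, and in `NC(=O)[CH:9]=[CH2:3]` C9 carries a carbamoyl group and one hydrogen, while C3 is a methylene end; the product side is `NC(=O)[C@H:9]1[O:1][N:4](C2CC2)[CH2:5][CH2:3]1`. As drawn, from left to right, this step is a 1,3-dipolar cycloaddition of a nitrone to an alkene. N4 holds the formal positive charge and a double bond to C5, and O1 holds the formal negative charge on its single bond to N4. Two bonds form: C5-C3 joins the two methylene carbons, and O1-C9 joins the oxygen to the carbon bearing the carbamoyl group. C5-N4 drops to a single bond. C3-C9 drops to a single bond. The product has neither formal charge. Its five-membered ring holds O1, N4, C5, C3 and C9, and C9 is drawn as a stereocentre with the carbamoyl group, one hydrogen, O1 and C3 around it. The transition state is endo, with carbamoyl as the reference group, and has that group's carbonyl s-cis to the reacting C3-C9 double bond. As its zero a barrier has the separated molecules; nothing was optimised in a solvent model: the gas-phase geometries are kept, and the energy in such a model is computed on them as they are; barriers are told in electronic energy, at B3LYP-D3(BJ)/def2-SVP. For this step a barrier of 4.6 kcal/mol in the gas phase stands beside one of 8.2 kcal/mol in a conductor-like polarizable continuum model of acetonitrile, and the shift is +3.6 kcal/mol. Looking at all 489 counted steps of this class, a median shift of +3.0 kcal/mol is found, and a span of +1.6 kcal/mol to +4.4 kcal/mol for eight of ten; this step belongs to those counted and lies within that span. If a further step of this class is in question, add 3.0 kcal/mol to the value in the gas phase, and the result estimates that step's barrier in the conductor-like model of acetonitrile, plus or minus 1.4 kcal/mol, the farthest that the span runs from its median; the margin speaks of the shift alone and leaves open whether the continuum model is right. For the step at hand, 4.6 kcal/mol plus 3.0 kcal/mol gives 7.6 kcal/mol; the calculation in the conductor-like model of acetonitrile gives 8.2 kcal/mol, and that leaves 0.6 kcal/mol, inside the margin; with nothing added the gap would be 3.6 kcal/mol.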